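`CC[N:8]=[N+:6]=[N-:3].N#C[C:5](C#N)=[CH2:7]`

The ethyl azide `CC[N:8]=[N+:6]=[N-:3]` and the 4-chlorophenyl azide `[N-:3]=[N+:6]=[N:8]c1ccc(Cl)cc1` differ in one group, and that group sits directly on N8, one end of the new bond N8-C5. Both azides meet the same alkene, `[CH2:7]=[C:5](C#N)C#N`, whose C5 carries two cyano groups and whose C7 is a methylene end. The ethyl member is drawn as `CC[N:8]=[N+:6]=[N-:3].N#C[C:5](C#N)=[CH2:7]>>CC[N:8]1[N:6]=[N:3][CH2:7][C:5]1(C#N)C#N`, the 4-chlorophenyl member as `Clc1ccc([N:8]=[N+:6]=[N-:3])cc1.N#C[C:5](C#N)=[CH2:7]>>N#C[C:5]1(C#N)[N:8](c2ccc(Cl)cc2)[N:6]=[N:3][CH2:7]1`. In both, N8 bonds to C5 and N3 bonds to C7, so two bonds form. The ethyl product `CCN1N=NCC1(C#N)C#N` and the 4-chlorophenyl product `N#CC1(C#N)CN=NN1c1ccc(Cl)cc1` each hold a five-membered ring.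

From the structures one would expect the azide to act as the electron donor toward an alkene bearing two cyano groups. The forecaster reasoned that an ethyl group would leave the azide a good donor. It reasoned that a 4-chlorophenyl group would conjugate with the azide and withdraw electron density, leaving a poorer donor. The forecaster argued that bending N8 toward the alkene would sacrifice part of that conjugation. The ethyl case would pay no such cost. The forecaster therefore expected the ethyl member to have the lower barrier, and it guessed the size of the gap.

Here the level is ωB97M-V/def2-TZVP//B3LYP-D3(BJ)/def2-SVP in the gas phase, energies are told in electronic energy and a barrier is measured from the separated molecules, save where something else is named. Concerning the two barriers, the blind forecast that the ethyl member would have the lower barrier holds: the barrier in electronic energy above the separated molecules at ωB97M-V/def2-TZVP//B3LYP-D3(BJ)/def2-SVP in the gas phase for the 4-chlorophenyl member, 17.9 kcal/mol, is higher than that for the ethyl member, 15.9 kcal/mol. In the calculation, the barrier in electronic energy above the separated molecules at ωB97M-V/def2-TZVP//B3LYP-D3(BJ)/def2-SVP in the gas phase of the 4-chlorophenyl member lies 2.0 kcal/mol above that of the ethyl member. For the size of this gap, the blind forecast of 3.0 kcal/mol for the gap by which the ethyl member would lie below the other, both barriers taken in electronic energy above the separated molecules at ωB97M-V/def2-TZVP//B3LYP-D3(BJ)/def2-SVP in the gas phase, came out 1.0 kcal/mol too large, which counts as a hit.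

The bond orders are of Wiberg's kind, in the IAO basis, at B3LYP-D3(BJ)/def2-SVP. The varied group stands on N8. The bond to ask about next is N8-C5. N8-C5 at the transition state of the ethyl member, 2.26 Å, is shorter than that bond at the transition state of the 4-chlorophenyl member, 2.33 Å. For N3-C7 and for the progress of both new bonds, the two members are about the same in the N3-C7 distance, the share of its change in bond order that N8-C5 has made and the share of its change in bond order that N3-C7 has made, all at the transition state. Each member also has its own balance between the two new bonds. N3-C7 is further along than N8-C5 at the transition state of the ethyl member, and at the transition state of the 4-chlorophenyl member, N8-C5 is less advanced than N3-C7. The transition state is early in both members.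

Where the step ends is the next question. The reaction energy in electronic energy between the separate, relaxed molecules of the two sides at ωB97M-V/def2-TZVP//B3LYP-D3(BJ)/def2-SVP in the gas phase for the ethyl member, -24.1 kcal/mol, is lower than that for the 4-chlorophenyl member, -20.0 kcal/mol.

Does the N8-C5 distance at the transition state go along with the barrier here?

In this pair the lower barrier in electronic energy above the separated molecules at ωB97M-V/def2-TZVP//B3LYP-D3(BJ)/def2-SVP in the gas phase goes with the shorter N8-C5 distance at the transition state.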